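The forecaster saw only the drawn structures, the bonds that change, the level and the medium; no energy, no length and no bond order of the calculation was at hand. The reactant `C/N=C(/C)C(O)=C=O` is an open chain, written with its labels as `C/[N:3]=[C:9](/C)[C:8](O)=[C:1]=O`. An imine nitrogen, N3, carries a methyl group and is doubly bonded to C9, which carries a second methyl group. C9 is joined to C8, which bears the hydroxyl group, and C8 is doubly bonded to the ketene carbon C1. In the product `C[C:9]1=[C:8](O)[C:1](=O)[N:3]1C` the chain has become a ring of four atoms, made of N3, C1, C8 and C9. N3-C1 forms. C8-C1 drops to a single bond, C8-C9 rises to a double bond, and C9-N3 drops to a single bond. No drawn bond is cut altogether.

The forecaster reasoned that the step is an attack of the lone pair on N3 at an electrophilic ketene carbon. It thought the methyl group on N3 would make the nitrogen a reasonable nucleophile. The hydroxyl group on C8 was expected to push electron density toward C1, and that should make the ketene carbon a weaker electrophile and add something to the barrier. Although the nitrogen lone pair in the drawn Z imine points away from the ketene carbon, the forecaster mistakenly held that the conjugated skeleton would keep the lone pair well placed for the approach. Against this, the forecaster argued that closing a small ring from an unconstrained chain would cost energy at the saddle point, and that the substituent on nitrogen would have to turn out of conjugation. From this balance the forecaster expected a barrier of middling height. The forecaster pictured a transition state midway along the path, and it expected the new bond to be already much contracted there yet still longer than its final single-bond value.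

Now the calculation, beginning with geometry. The saddle point is a ring of four reacting atoms, and the calculation gives it a single imaginary frequency of 468i cm-1. As for the course of the changes, along the path the bonds change in one stage. The calculation gives N3-C1 measuring 2.22 Å at the transition state, against N3-C1 measuring 1.45 Å at the product end of the path. For what follows, the bond orders are of Wiberg's kind, in the IAO basis and the charges are IAO charges, at B3LYP-D3(BJ)/def2-SVP. At the saddle point the calculation finds a bond order of 0.32 for N3-C1 at the transition state, and N3-C1 stands at 29% of its change in bond order. The other three bonds of the ring show a bond order of 1.33 for C8-C1, a bond order of 1.25 for C8-C9 and a bond order of 1.45 for C9-N3. The charges of the two atoms that join come next: the calculation puts -0.31 e on N3 at the reactant end of the path and 0.42 e on C1. At the saddle point it puts -0.37 e on N3 at the transition state and 0.38 e on C1.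

The question of height remains. For the energies, energies are given in electronic energy at M06-2X/def2-TZVP//B3LYP-D3(BJ)/def2-SVP in the gas phase, unless something else is named, and a barrier is counted from the minimum at the reactant end of the path. The calculation gives a 29.7 kcal/mol barrier in electronic energy above the minimum at the reactant end of the path at M06-2X/def2-TZVP//B3LYP-D3(BJ)/def2-SVP in the gas phase. With the geometry held fixed, on this one geometry the barrier in electronic energy above the minimum at the reactant end of the path in the gas phase comes to 25.3 kcal/mol at B3LYP-D3(BJ)/def2-SVP, 27.9 kcal/mol at ωB97M-V/def2-TZVP and 29.7 kcal/mol at M06-2X/def2-TZVP. For the ring closure as a whole the calculation gives a reaction energy of -6.1 kcal/mol in electronic energy between the minima at the two ends of the path at M06-2X/def2-TZVP//B3LYP-D3(BJ)/def2-SVP in the gas phase.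

The verdicts come item by item. On the length of the new bond, the blind forecast of 2.05 Å for N3-C1 at the transition state came out 0.17 Å too short. On the place of the saddle point along the path, the blind forecast that the transition state would be central does not hold: this is an early transition state. On the height, the blind forecast of 24.0 kcal/mol for the barrier in electronic energy above the minimum at the reactant end of the path at M06-2X/def2-TZVP//B3LYP-D3(BJ)/def2-SVP in the gas phase came out 5.7 kcal/mol too low.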